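In the step drawn as `c1c[n:3]([CH3:1])[n:8][n:4]1>>c1c[n+:3]([CH2-:1])[nH:8][n:4]1`, a methyl group with carbon C1 sits on the ring nitrogen N3, and the neighbouring ring nitrogen N8 bears no substituent. The bonds that change in this step: a hydrogen-nitrogen bond forms and a carbon-hydrogen bond breaks; the members of its class, steps that start from one molecule, drawn from two public data sets and recomputed here, share this pattern. The sorting looks at the changing bonds and at which of them share an atom, at nothing beyond in the molecule; the members hold up to 9 non-hydrogen atoms.

The reactant is a triazole, a five-membered ring of two carbons and three adjacent nitrogens, with N8 standing between N3 and N4. N4, like N8, bears no substituent, and its other ring neighbour is a carbon. Each of the two ring carbons carries one hydrogen, and the one bonded to N3 stands beside the methyl group. H1 is one of the three methyl hydrogens, and its carbon and the receiving nitrogen are two bonds apart, linked through N3. C1-H1 breaks and N8-H1 forms in the same step, with one molecule on each side of the arrow. What is new in the product is the hydrogen on N8, a methylene end at C1 with two hydrogens and a formal negative charge, and a formal positive charge on N3, directly bonded to that carbon.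

The geometries come from B3LYP-D3(BJ)/def2-SVP; the barriers, electronic energies in the gas phase, count from the minimum at the reactant end of the path. -0.2 kcal/mol: by so much this step's barrier moves from B3LYP/def2-SVP, 70.7 kcal/mol, to B3LYP-D3(BJ)/def2-SVP, 70.5 kcal/mol. Eight of ten of the 223 steps of its class computed alike show a move between -0.6 kcal/mol and +0.2 kcal/mol, with a median of -0.2 kcal/mol: this step lies inside that span. The class's median move is small, -0.2 kcal/mol, so it is the allowance that counts; what carries over to a next step computed alike is the barrier at B3LYP/def2-SVP plus the class's median, with an allowance of 0.4 kcal/mol, as an estimate of the barrier at B3LYP-D3(BJ)/def2-SVP: in the class itself that held for eight of ten or more of the steps. Left as it stands, this step's 70.7 kcal/mol at B3LYP/def2-SVP lies 0.2 kcal/mol from its barrier at B3LYP-D3(BJ)/def2-SVP; once the median is added the distance is 0.0 kcal/mol (the sum: 70.5 kcal/mol): within the allowance. This step is one of the 223 steps counted.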